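`COC(=O)[C:1](C#N)=[N+:9]=[N-:4].O=S(=O)(c1ccc(Cl)cc1)[C:7]#[N:6]`

Look at carbon C1 in `COC(=O)[C:1](C#N)=[N+:9]=[N-:4].O=S(=O)(c1ccc(Cl)cc1)[C:7]#[N:6]>>COC(=O)[C@@:1]1(C#N)[N:9]=[N:4][N:6]=[C:7]1S(=O)(=O)c1ccc(Cl)cc1`: it carries a methyl ester and a cyano group, and it is double-bonded to N9, which is in turn double-bonded to the terminal nitrogen N4. As drawn, N9 bears a formal plus charge and N4 a formal minus charge. The second molecule has a triple bond between C7 and N6, and C7 is bonded to the sulfur of a sulfonyl group. That sulfur bears two oxygens and a phenyl ring with a chlorine para to the sulfur. The step drawn here, read from left to right, is a 1,3-dipolar cycloaddition of a diazo compound to a cyano group. The cyano group that reacts is C7-N6, the one bonded to sulfur. Two bonds form: C1-C7 joins the diazo carbon to the carbon of the second molecule, and N4-N6 joins the terminal nitrogen of the diazo unit to the nitrogen of the second molecule. C1-N9 drops to a single bond. C7-N6 drops from a triple to a double bond. At the saddle point the reacting atoms form a ring of five atoms. New in the product is a five-membered ring of two carbons and three nitrogens, with no formal charge on N9 or N4. C1 now has four single bonds, to the ester carbon, the cyano carbon, N9 and C7. These four neighbours are all different, so C1 is a stereocentre, drawn with one configuration. C7 now bears the sulfonyl group, C1 and N6. The two barriers told here count from the separated molecules; in this class two molecules meet at the saddle point; all at B3LYP-D3(BJ)/def2-SVP, geometries and harmonic frequencies too, as ideal gases at 298.15 K and 1 atm each. A Gibbs free energy of activation adds to the electronic barrier the changes in zero-point energy, thermal enthalpy and, times minus the temperature, entropy. This step has an electronic barrier of 13.6 kcal/mol; in free energy it stands at 27.9 kcal/mol: a correction of +14.3 kcal/mol. Taken alone the entropy term amounts to +14.1 kcal/mol; joining two freely moving molecules into one unit at the saddle point trades translation and rotation for vibration. Counted over 57 of the class's steps, the correction has a median of +14.0 kcal/mol; the middle four fifths reach from +12.5 kcal/mol to +14.7 kcal/mol; the step told here lies inside that range. With 14.0 kcal/mol added, the electronic barrier met the barrier in free energy within 1.5 kcal/mol in at least four of five counted steps; the same serves for a further step of the class. 13.6 kcal/mol plus 14.0 kcal/mol makes 27.6 kcal/mol; computed: 27.9 kcal/mol; the gap, 0.3 kcal/mol, lies inside the margin.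

How often such an estimate holds was counted on some computed cases of the class; for further cases it may hold less often.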